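Look at what sits on the reacting atoms in `c1ccc([C:10]#[N+:3][N-:9][C:2]2=[C:7]([CH3:4])CCC2)cc1>>c1ccc(/[CH:10]=[N:3]/[N:9]=[C:2]2/CCC[C:7]2=[CH2:4])cc1`. C10 carries the phenyl ring and is triple-bonded to N3, which has the positive charge. N9, next along the chain, has the negative charge and is joined to C2 of a five-membered ring. C2 is double-bonded to C7 in that ring, and C7 carries the methyl group, whose carbon C4 holds the hydrogen H4. On the right-hand side the former H4 sits on C10, and C4 is a methylene end on the ring.

As drawn, from left to right, this step is a [1,6] shift of hydrogen from a methyl group, cis to the dipole on the far carbon of the vinyl group, to the nitrile carbon of an N-vinyl nitrile imine, giving an azine. This shift is one of two rival steps of this nitrile imine, and this calculation does not show it to beat the other, ring closure to a 4H-pyrazole.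

Read from the drawing, H4-C4 breaks and H4-C10 forms. C4-C7 rises to a double bond, C7-C2 drops to a single bond and C2-N9 rises to a double bond. N3-C10 is drawn triple on the left and double on the right.

The saddle point and the minima on both sides were optimised at B3LYP-D3(BJ)/def2-SVP. Every other level is a single point on those structures. How high is the climb for H4 on its way from C4 to C10? And how far does that number differ from level to level?

The setting, unless another is named: electronic energy, B3LYP-D3(BJ)/def2-SVP, the gas phase, with a barrier measured from the reactant at its lowest located minimum. For this hydrogen shift, the geometry's own level gives a 25.4 kcal/mol barrier at B3LYP-D3(BJ)/def2-SVP in the gas phase, in electronic energy, above the reactant at its lowest located minimum. The first single point gives a 26.9 kcal/mol barrier at B3LYP/6-31G(d)//B3LYP-D3(BJ)/def2-SVP in the gas phase, in electronic energy, above the reactant at its lowest located minimum. The second brings a 27.8 kcal/mol barrier at M06-2X/6-31G(d)//B3LYP-D3(BJ)/def2-SVP in the gas phase, in electronic energy, above the reactant at its lowest located minimum. Two levels remain, sharing one functional and differing in basis set. One of them gives a 25.8 kcal/mol barrier at ωB97X-D/def2-SVP//B3LYP-D3(BJ)/def2-SVP in the gas phase, in electronic energy, above the reactant at its lowest located minimum. The other gives a 26.4 kcal/mol barrier at ωB97X-D/def2-TZVP//B3LYP-D3(BJ)/def2-SVP in the gas phase, in electronic energy, above the reactant at its lowest located minimum.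

Now the two ends of the step, taking the levels in the same order. The calculation starts with a -21.0 kcal/mol reaction energy at B3LYP-D3(BJ)/def2-SVP in the gas phase, in electronic energy, between the reactant and the product, each at its lowest located minimum. Next stands a -21.6 kcal/mol reaction energy at B3LYP/6-31G(d)//B3LYP-D3(BJ)/def2-SVP in the gas phase, in electronic energy, between the reactant and the product, each at its lowest located minimum. Then comes a -24.3 kcal/mol reaction energy at M06-2X/6-31G(d)//B3LYP-D3(BJ)/def2-SVP in the gas phase, in electronic energy, between the reactant and the product, each at its lowest located minimum. The shared functional brings a -24.0 kcal/mol reaction energy at ωB97X-D/def2-SVP//B3LYP-D3(BJ)/def2-SVP in the gas phase, in electronic energy, between the reactant and the product, each at its lowest located minimum. Its last entry is a -25.0 kcal/mol reaction energy at ωB97X-D/def2-TZVP//B3LYP-D3(BJ)/def2-SVP in the gas phase, in electronic energy, between the reactant and the product, each at its lowest located minimum.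

Back to the barrier, with each single point set beside the geometry's own level. For the first, going from B3LYP-D3(BJ)/def2-SVP to B3LYP/6-31G(d)//B3LYP-D3(BJ)/def2-SVP, in electronic energy in the gas phase, raises the barrier, counted from the reactant at its lowest located minimum, by 1.5 kcal/mol. For the second, going from B3LYP-D3(BJ)/def2-SVP to M06-2X/6-31G(d)//B3LYP-D3(BJ)/def2-SVP, in electronic energy in the gas phase, raises the barrier, counted from the reactant at its lowest located minimum, by 2.4 kcal/mol. For the third, going from B3LYP-D3(BJ)/def2-SVP to ωB97X-D/def2-SVP//B3LYP-D3(BJ)/def2-SVP, in electronic energy in the gas phase, moves the barrier, counted from the reactant at its lowest located minimum, by 0.4 kcal/mol: the two values count as about the same. For the fourth, going from B3LYP-D3(BJ)/def2-SVP to ωB97X-D/def2-TZVP//B3LYP-D3(BJ)/def2-SVP, in electronic energy in the gas phase, moves the barrier, counted from the reactant at its lowest located minimum, by 1.0 kcal/mol: the two values count as about the same.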